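Study notes on one step, and on what "the barrier" of it actually is. The step: `N#C[C:11]1=[C:10](C#N)[C@H:1]2[CH2:3][CH2:4][C@@H:2]1[CH:7]=[C:9]2c1ccccn1>>N#C[c:11]1[c:10](C#N)[cH:1][c:9](-c2ccccn2)[cH:7][cH:2]1.[CH2:3]=[CH2:4]`.

Start at the drawing. C1 and C2 are the two bridgeheads, each with one hydrogen. C1 is bonded to C3, C9 and C10; C2 is bonded to C4, C7 and C11. One neighbouring alkene is C10-C11, with a cyano group on each of its carbons. The other is C7-C9, with a pyridine ring on C9 and a hydrogen on C7. C9 is bonded to C1 and C7 to C2, so C1 has the pyridine-bearing carbon as a neighbour, while C2 has the carbon with the hydrogen. The remaining bridge, C3 and C4, is two methylene groups with no substituent.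

Reading across the arrow, C1-C3 breaks and C2-C4 breaks. C4-C3 rises to a double bond, and the bridge leaves as `C=C`. The ring through C1, C10, C11, C2, C7 and C9 ends as the arene `N#Cc1ccc(-c2ccccn2)cc1C#N`, still carrying both cyano groups and the pyridine ring. The step drawn here, read from left to right, is a retro-Diels-Alder loss of an alkene from a bicyclooctadiene to an arene.

What is open? How high is the climb, and counted from where? How much does the number depend on the level applied to the same geometries? Does a continuum medium move it? Where does the step end in energy?

Before any number, the convention for these notes: unless something else is named, an energy here is an electronic energy at ωB97M-V/def2-TZVP on geometries from B3LYP-D3(BJ)/def2-SVP in the gas phase, and a barrier is counted from the reactant at its lowest located minimum. The calculation puts the saddle point of this step at a barrier of 36.3 kcal/mol in electronic energy above the reactant at its lowest located minimum at ωB97M-V/def2-TZVP//B3LYP-D3(BJ)/def2-SVP in the gas phase.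

Any quoted barrier needs its starting point written beside it. The minimum at the end of the path is a starting point of its own. Counted from there, this saddle point has a barrier of 36.3 kcal/mol in electronic energy above the minimum at the reactant end of the path at ωB97M-V/def2-TZVP//B3LYP-D3(BJ)/def2-SVP in the gas phase.

Next, the level. The geometries stay fixed, and only the energy evaluation changes. Side by side, the barrier in electronic energy above the reactant at its lowest located minimum in the gas phase, always with the saddle point and the minima on both sides as optimised at B3LYP-D3(BJ)/def2-SVP, comes to 30.6 kcal/mol at B3LYP-D3(BJ)/def2-SVP, 31.7 kcal/mol at B3LYP/6-31G(d), 33.1 kcal/mol at M06-2X/def2-TZVP, 36.9 kcal/mol at ωB97X-D/def2-TZVP and 36.3 kcal/mol at ωB97M-V/def2-TZVP. Each shift is worth noting against the level that made the geometries. First, in electronic energy in the gas phase, the change from B3LYP-D3(BJ)/def2-SVP to B3LYP/6-31G(d)//B3LYP-D3(BJ)/def2-SVP raises the barrier, counted from the reactant at its lowest located minimum, by 1.2 kcal/mol. Second, in electronic energy in the gas phase, the change from B3LYP-D3(BJ)/def2-SVP to M06-2X/def2-TZVP//B3LYP-D3(BJ)/def2-SVP raises the barrier, counted from the reactant at its lowest located minimum, by 2.5 kcal/mol. Third, in electronic energy in the gas phase, the change from B3LYP-D3(BJ)/def2-SVP to ωB97X-D/def2-TZVP//B3LYP-D3(BJ)/def2-SVP raises the barrier, counted from the reactant at its lowest located minimum, by 6.3 kcal/mol.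

One question on the barrier remains. For acetonitrile, going from the gas phase to a conductor-like polarizable continuum model of acetonitrile at B3LYP-D3(BJ)/def2-SVP, in electronic energy, moves the barrier, counted from the reactant at its lowest located minimum, by 0.8 kcal/mol, which counts as about the same. With the other acetonitrile model, going from the gas phase to the SMD (solvation model based on density) continuum model of acetonitrile at B3LYP-D3(BJ)/def2-SVP, in electronic energy, moves the barrier, counted from the reactant at its lowest located minimum, by 0.2 kcal/mol, which counts as about the same. For toluene, going from the gas phase to a conductor-like polarizable continuum model of toluene at B3LYP-D3(BJ)/def2-SVP, in electronic energy, moves the barrier, counted from the reactant at its lowest located minimum, by 0.4 kcal/mol, which counts as about the same. With the other toluene model, going from the gas phase to the SMD (solvation model based on density) continuum model of toluene at B3LYP-D3(BJ)/def2-SVP, in electronic energy, moves the barrier, counted from the reactant at its lowest located minimum, by 0.4 kcal/mol, which counts as about the same.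

Now the end of the step. The path has a reaction energy in electronic energy between the minima at the two ends of the path at B3LYP-D3(BJ)/def2-SVP in the gas phase that comes to 0.7 kcal/mol. It also has a reaction energy in electronic energy between the minima at the two ends of the path at ωB97M-V/def2-TZVP//B3LYP-D3(BJ)/def2-SVP in the gas phase that comes to 4.1 kcal/mol.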